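Begin with the drawing: `CC(C)/[CH:8]=[S+:5]/[O-:9].C[C:2](c1ccco1)=[CH2:6]>>CC(C)[C@H:8]1[S:5][O:9][CH2:6][C@:2]1(C)c1ccco1`. C8 carries an isopropyl group and one hydrogen and is doubly bonded to S5, which carries O9. C2 carries a methyl group and a furan ring, and C6 is the methylene end of the double bond.

As drawn, from left to right, this step is a 1,3-dipolar cycloaddition of a sulfine (a thiocarbonyl oxide) to an alkene.

Which bonds must form? C8-C2 forms and O9-C6 forms. That closes a ring of five atoms: C8, S5, O9, C6 and C2.

Now, how high a barrier, and how much energy released, from the structures alone? The forecaster reasoned that trading two pi bonds for two sigma bonds should release energy. It expected the weak carbon-sulfur pi bond and the sulfur-oxygen bond left in the ring to limit that release, but it was mistaken about the pi bond: that bond is broken in the step, so its weakness adds to the release. The forecaster thought that a quaternary C2 beside the isopropyl-bearing C8 would cost some release and raise the barrier. It also expected the lost conjugation of the furan ring to trim the release further.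

Before any number, fix the convention: barriers are counted from the separated molecules; unless something else is named they are given in electronic energy, in the gas phase, at ωB97M-V/def2-TZVP//B3LYP-D3(BJ)/def2-SVP. On that count the step has a barrier of 21.5 kcal/mol in electronic energy above the separated molecules at ωB97M-V/def2-TZVP//B3LYP-D3(BJ)/def2-SVP in the gas phase.

The blind forecast of 19.0 kcal/mol for the barrier in electronic energy above the separated molecules at ωB97M-V/def2-TZVP//B3LYP-D3(BJ)/def2-SVP in the gas phase lies 2.5 kcal/mol under the calculated value.

What happens as you change the kind of energy? Next in line is a barrier of 22.8 kcal/mol in electronic energy with zero-point energy above the separated molecules at ωB97M-V/def2-TZVP//B3LYP-D3(BJ)/def2-SVP in the gas phase. Enthalpy comes after that, with a barrier of 22.2 kcal/mol in enthalpy above the separated molecules at ωB97M-V/def2-TZVP//B3LYP-D3(BJ)/def2-SVP in the gas phase. And free energy? Here the calculation gives a barrier of 36.3 kcal/mol in free energy (harmonic, 1 atm) above the separated molecules at ωB97M-V/def2-TZVP//B3LYP-D3(BJ)/def2-SVP in the gas phase.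

In the treatment of low modes after Grimme, each vibration's entropy lies between that of a harmonic oscillator and that of a free rotor, the softer vibrations lying closer to the rotor, while zero-point energy and enthalpy stay harmonic. That treatment brings a barrier of 37.1 kcal/mol in free energy (low modes after Grimme, 1 atm) above the separated molecules at ωB97M-V/def2-TZVP//B3LYP-D3(BJ)/def2-SVP in the gas phase.

Change the standard state, and the harmonic count comes to a barrier of 34.4 kcal/mol in free energy (harmonic, 1 M) above the separated molecules at ωB97M-V/def2-TZVP//B3LYP-D3(BJ)/def2-SVP in the gas phase. The low-mode count comes to a barrier of 35.2 kcal/mol in free energy (low modes after Grimme, 1 M) above the separated molecules at ωB97M-V/def2-TZVP//B3LYP-D3(BJ)/def2-SVP in the gas phase.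

Where does the count start? So far every barrier has stood on the separated molecules. The two partners can also sit together in a complex. Start there and you get a barrier of 27.0 kcal/mol in electronic energy above the complex of the two partners at ωB97M-V/def2-TZVP//B3LYP-D3(BJ)/def2-SVP in the gas phase. The same start gives a barrier of 31.7 kcal/mol in free energy (harmonic, 1 atm) above the complex of the two partners at ωB97M-V/def2-TZVP//B3LYP-D3(BJ)/def2-SVP in the gas phase.

How far apart do the two zeros lie? Counted from the complex of the two partners the barrier in electronic energy at B3LYP-D3(BJ)/def2-SVP in the gas phase is 8.2 kcal/mol higher than counted from the separated molecules. One caution: in a basis of this size each partner borrows the other's basis functions once the two are close, which lowers the complex and the transition state by a few kcal/mol against the separated molecules (basis-set superposition).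

Where does the step lead? The path has a -21.7 kcal/mol reaction energy in electronic energy between the minima at the two ends of the path at ωB97M-V/def2-TZVP//B3LYP-D3(BJ)/def2-SVP in the gas phase. The geometry method gives a -25.6 kcal/mol reaction energy in electronic energy between the minima at the two ends of the path at B3LYP-D3(BJ)/def2-SVP in the gas phase. The step has a -30.1 kcal/mol reaction energy in electronic energy between the separate, relaxed molecules of the two sides at ωB97M-V/def2-TZVP//B3LYP-D3(BJ)/def2-SVP in the gas phase.

The blind forecast of -28.0 kcal/mol for the reaction energy in electronic energy between the separate, relaxed molecules of the two sides at ωB97M-V/def2-TZVP//B3LYP-D3(BJ)/def2-SVP in the gas phase lies 2.1 kcal/mol over the calculated value.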